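`F[C:9]1=[CH:5][CH:7]=[CH:2][C@H:8]1[SiH3:3]>>F[C:9]1([SiH3:3])[CH:5]=[CH:7][CH:2]=[CH:8]1`

`C1CC1[C:9]1=[CH:5][CH:7]=[CH:2][C@@H:8]1[SiH3:3]>>C1CC1[C:9]1([SiH3:3])[CH:8]=[CH:2][CH:7]=[CH:5]1`

Taken from left to right as drawn, the one reaction is a [1,5]-sigmatropic shift of a silyl group around a cyclopentadiene ring and so is the other.

Same in both: a five-membered carbon ring carrying one silyl group, on either side of the arrow. Left-hand side, fluoro member and cyclopropyl member alike: Si3 is bonded to C8, which also carries a hydrogen, and the ring double bonds are C9-C5 and C7-C2. Right-hand side: C8 keeps its hydrogen and Si3 is bonded to C9. Si3-C9 is the new bond; Si3-C8 is lost. C8-C2 and C5-C7 each rise to a double bond, while C9-C5 and C7-C2 each drop to a single bond. Now the one changed group: fluoro in the fluoro member, cyclopropyl in the cyclopropyl member. It stands on C9 on both sides, so it is on an atom whose bonds change. On the left, C9 carries it alone, next to C8. On the right, C9 carries it and Si3 on the same carbon.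

Right-hand side less left-hand side, taken between the reactant and the product, each at its lowest located minimum: that is either member's reaction energy; only the level changes; the reaction energies stay electronic and in the gas phase; reactants and products keep the structures optimised at B3LYP-D3(BJ)/def2-SVP, at whichever level their energy is computed; two reaction energies within 1.0 kcal/mol of each other are too close to call; otherwise the more negative one is named as the lower.

At B3LYP/def2-SVP the reaction energy of the fluoro member is 9.5 kcal/mol and that of the cyclopropyl member 5.2 kcal/mol: the cyclopropyl member is lower in reaction energy by 4.3 kcal/mol.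

The fluoro member has a reaction energy of 9.3 kcal/mol at B3LYP-D3(BJ)/def2-SVP, the cyclopropyl member one of 4.4 kcal/mol: the cyclopropyl member is lower in reaction energy by 4.9 kcal/mol.

Subtracting the fluoro member's reaction energy from the cyclopropyl member's gives the energy of a formal exchange: the cyclopropyl member's reaction forwards, the fluoro member's backwards.

As the level changes, the fluoro member's reaction energy shifts by -0.2 kcal/mol, the cyclopropyl member's by -0.8 kcal/mol: the difference goes from -4.3 kcal/mol to -4.9 kcal/mol, a change of 0.6 kcal/mol.

For 132 pairs from 107 reactions of the class, this change of level shifts a reaction energy by 1.1 kcal/mol and the difference within a pair by 0.5 kcal/mol, median sizes; in eight pairs out of ten the difference changes by at most 0.9 kcal/mol; a lower member can be named at B3LYP/def2-SVP in 94 pairs: at B3LYP-D3(BJ)/def2-SVP the same member is lower in 90, the other in none, and the call is too close in 4; this pair is part of that count.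

In the case of one more pair from this class, estimate the difference at B3LYP-D3(BJ)/def2-SVP by the one at B3LYP/def2-SVP; eight times out of ten the two lie within 0.9 kcal/mol; in 90 of the 94 ranked pairs the lower member stays the same; single reaction energies are shifted at least twice as much, 1.1 kcal/mol against 0.5 kcal/mol in the median; agreement between the two settings is counted; the accuracy of either level is a separate matter.

This pair: a change of 0.6 kcal/mol in the difference, within the 0.9 kcal/mol that covers eight pairs in ten; and the cyclopropyl member keeps the lower reaction energy from B3LYP/def2-SVP to B3LYP-D3(BJ)/def2-SVP.

How often such an estimate holds was counted on some computed cases of the class; for further cases it may hold less often.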